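`CCC[B@H-:1](C)[N+:5](C)=[CH2:2]`

H1-C2 has to be made and B1-H1 has to be broken in `CCC[B@H-:1](C)[N+:5](C)=[CH2:2]>>CCC[B:1](C)[N:5](C)[CH3:2]`. Read the left side atom by atom. B1 carries H1, a methyl group, a propyl group and N5, and it has a formal negative charge. N5 bears a methyl group, B1 and a double bond to C2, the methylene end, and it has the formal positive charge. On the right side, B1 is uncharged and N5 is neutral, with single bonds alone. C2 is now the carbon of a second methyl group on N5, and it holds the former H1. C2-N5 drops to a single bond. H1 starts on B1 and ends on C2, two atoms joined through N5. The propyl and methyl groups on B1 and the original methyl group on N5 are drawn alike on both sides.

The step drawn here, read from left to right, is a hydride shift from boron to carbon in the Lewis adduct of a borane and an imine. The step starts from the Lewis adduct of the borane and the imine, and the B-N bond stays; the saddle point and the path are computed here for that adduct alone, in the gas phase.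

Two conventions serve for the rest of the way. The setting, unless another is named: electronic energy, B3LYP-D3(BJ)/def2-SVP, the gas phase, with a barrier measured from the minimum at the reactant end of the path. Bond orders are Wiberg bond orders in the IAO basis and charges are IAO charges. How high is the barrier for carrying H1 from B1 to C2? The climb comes out as a 29.3 kcal/mol barrier at B3LYP-D3(BJ)/def2-SVP in the gas phase, in electronic energy, above the minimum at the reactant end of the path, and beside it stands a 28.7 kcal/mol barrier at ωB97M-V/def2-TZVP//B3LYP-D3(BJ)/def2-SVP in the gas phase, in electronic energy, above the minimum at the reactant end of the path.

With the height settled, the position comes next. Where on the path does the transition state lie? The transition state comes at 24% of the stretch of the path in which the bonds change. Early or late is judged here by the bond orders: on average the two forming and breaking bonds have come 16% of their way at the transition state (early under 40%, late over 60%), which makes it early; the place on the way, in per cent of the stretch, is a second measure.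

H1 is the atom to watch from here on, between its old neighbour B1 and its new neighbour C2. Along the path the bonds change in one stage. How do H1-C2 and B1-H1 stand further along the path? The point at 52% of the stretch of the path in which the bonds change has an electronic energy at B3LYP-D3(BJ)/def2-SVP in the gas phase of 22.8 kcal/mol above the minimum at the reactant end of the path, with 1.40 Å for H1-C2 (bond order 0.46), 1.40 Å for B1-H1 (0.41).

N5 links B1 and C2 on both sides of the drawing. And at a point still further on, how do H1-C2 and B1-H1 stand? The point at 98% of that stretch has an energy of -1.8 kcal/mol, with 1.12 Å for H1-C2 (bond order 0.89), 2.01 Å for B1-H1 (0.04).

At 98% of that stretch the path is not yet at its end: the energy there lies 32.4 kcal/mol above the minimum at the product end of the path. The step has a reaction energy of -34.2 kcal/mol at B3LYP-D3(BJ)/def2-SVP in the gas phase, in electronic energy, between the minima at the two ends of the path.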